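Student: What happens to this bridged ring when its two-carbon bridge leaves, and how high is the climb?

Tutor: Let us start at the reactant end of the path, where every bond stands as drawn, and read the whole step off the structures: `N#C[C:7]1=[C:10](C#N)[C@@:11]2(c3ncco3)[CH:1]=[CH:6][C@@H:3]1[CH2:5][CH2:4]2>>N#C[c:7]1[c:10](C#N)[c:11](-c2ncco2)[cH:1][cH:6][cH:3]1.[CH2:5]=[CH2:4]`

As drawn, from left to right, this step is a retro-Diels-Alder loss of an alkene from a bicyclooctadiene to an arene.

Take the reactant atom by atom. A six-membered ring runs through C7, C10, C11, C1, C6 and C3, and C10-C7 and C6-C1 are its two double bonds. C7 and C10 each carry a cyano group, C11 carries the oxazole ring, and C3 carries one hydrogen. C3 and C11 are the bridgeheads. The methylene carbons C5 and C4 span them: C3 is bonded to C5, C5 to C4, and C4 to C11.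

Now compare the right-hand side of the reaction. There the same six ring atoms form an arene ring, and C5 and C4 stand apart as the alkene. Two bonds must break for that: C11-C4 breaks and C3-C5 breaks. C5-C4 rises to a double bond.

Let me say a word on the numbers as we set off. Barriers are counted from the minimum at the reactant end of the path; unless something else is named they are given in electronic energy, in the gas phase, at B3LYP-D3(BJ)/def2-SVP. The charges are IAO charges and the bond orders are of Wiberg's kind, in the IAO basis.

C11-C4 and C3-C5 are the two bonds to watch on the climb. At 27% of the stretch of the path in which the bonds change the electronic energy at B3LYP-D3(BJ)/def2-SVP in the gas phase is 21.8 kcal/mol above the minimum at the reactant end of the path, with C11-C4 at 2.03 Å (bond order 0.63), C3-C5 at 1.82 Å (0.76).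

Now to your question about the height, and to the place of the summit. Where does the transition state lie? The transition state lies at 45% of the stretch of the path in which the bonds change. And how high does it stand? The calculation gives a barrier in electronic energy above the minimum at the reactant end of the path at B3LYP-D3(BJ)/def2-SVP in the gas phase that comes to 27.5 kcal/mol. Beside it stands a barrier in electronic energy above the minimum at the reactant end of the path at ωB97M-V/def2-TZVP//B3LYP-D3(BJ)/def2-SVP in the gas phase that comes to 35.1 kcal/mol.

How far have the two breaking bonds come at the transition state? The two breaking bonds have made 51% of their change in bond order at the transition state, on average: by that measure (under 40% early, over 60% late) it is central; where it lies on the way, in per cent of the stretch, is another measure. Along the path the bonds change in one stage.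

Now turn once more to C11-C4 and C3-C5. At 49% of the stretch of the path in which the bonds change the electronic energy at B3LYP-D3(BJ)/def2-SVP in the gas phase is 27.2 kcal/mol above the minimum at the reactant end of the path, with C11-C4 at 2.22 Å (bond order 0.36), C3-C5 at 2.08 Å (0.44). At 49% of that stretch the path is not yet at its end: the energy there lies 32.6 kcal/mol above the minimum at the product end of the path. The step has a reaction energy of -5.4 kcal/mol in electronic energy between the minima at the two ends of the path at B3LYP-D3(BJ)/def2-SVP in the gas phase.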